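Take the step `CC[C:4]#[C:3][CH2:1][O:9][S@@:7](C)=O>>CC[C:4](=[C:3]=[CH2:1])[S@:7](C)(=O)=[O:9]` and read off the groups at its reacting atoms: an ethyl group stands on C4, a methyl group and a doubly bonded oxygen stand on S7, and C1 is a methylene carbon. As drawn, from left to right, this step is a [2,3] rearrangement of a propargyl sulfinate to an allenyl sulfone. What do you have on the left? A sulfur, S7, is joined through O9 to C1, and C1 is joined to C3, one end of the triple bond C4-C3. And on the right? S7 is now a sulfone sulfur on C4 of the allenyl chain, and C1 ends that chain as a terminal methylene. Which bonds are new, and which are gone? C4-S7 is the new bond, and C1-O9 breaks. C3-C1 rises to a double bond, and O9-S7 rises to a double bond. C4-C3, a triple bond on the left, is drawn as a double bond on the right. Reaction energies are differences between the reactant and the product, each at its lowest located minimum; all energies are electronic energies in the gas phase; only the level of the energy changes: the geometries are those of B3LYP-D3(BJ)/def2-SVP. This step's reaction energy reads 3.9 kcal/mol at B3LYP/def2-SVP and 0.6 kcal/mol at B3LYP-D3(BJ)/def2-SVP; the shift is -3.3 kcal/mol. For this class (78 counted steps), the median shift is -2.6 kcal/mol, with eight of ten between -4.3 kcal/mol and -0.1 kcal/mol; this step is among those counted and lies inside that span. With a further step of this class in hand, take 2.6 kcal/mol off its reaction energy at B3LYP/def2-SVP to estimate the one at B3LYP-D3(BJ)/def2-SVP; the margin is 2.5 kcal/mol, as far as that span reaches from the median; the margin is on the shift between the two levels alone, not on how accurate either level is. Applied to this step, the rule turns 3.9 kcal/mol into 1.3 kcal/mol (less 2.6 kcal/mol), where B3LYP-D3(BJ)/def2-SVP gives 0.6 kcal/mol; the difference, 0.7 kcal/mol, is inside the margin. Oxidised sulfur needs a larger basis than def2-SVP. B3LYP-D3(BJ)/def2-SVP puts this step's reaction energy too high: on the same geometries ωB97M-V/def2-TZVP gives -11.3 kcal/mol. In electronic energy the step is therefore downhill, not uphill.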